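I start with the groups on the reacting atoms in `O=S(=O)(c1ccccc1)[CH:8]=[N+:6]=[N-:1].C/[CH:2]=[CH:9]\C=O>>C[C@@H:2]1[N:1]=[N:6][C@@H:8](S(=O)(=O)c2ccccc2)[C@@H:9]1C=O`. On the left stands a diazo compound. Its carbon, C8, carries one hydrogen and a phenylsulfonyl group, so the sulfur is bonded straight to the carbon that reacts. That sulfur also bears two oxygens and the phenyl ring. C8 is double-bonded to N6, the central nitrogen with the formal plus charge, and N6 is double-bonded to N1, the end nitrogen with the formal minus charge.

The partner is an unsaturated aldehyde, `C/[CH:2]=[CH:9]\C=O`. Its carbon-carbon double bond runs between C2 and C9. C2 carries a methyl group and one hydrogen; C9 carries one hydrogen and the aldehyde group. As drawn, the methyl group and the aldehyde group stand on the same side of that double bond.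

Now look at which ends join. The drawn product pairs C8 with C9 and N1 with C2. The carbon with the sulfonyl group thus bonds to the carbon with the aldehyde group, and the end nitrogen bonds to the carbon with the methyl group. Two bonds form, C8-C9 and N1-C2, and they close a ring of five atoms in the product: C2, N1, N6, C8 and C9. C8-N6 drops to a single bond. C9-C2 drops to a single bond. The product ring holds a nitrogen-nitrogen double bond, and C2, C8 and C9 each carry one hydrogen and are stereocentres as drawn. The calculation treats all this as one step; at its saddle point the aldehyde's carbonyl group is s-cis to the reacting carbon-carbon double bond, with the reacting atoms in a ring of five atoms.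

Energies are electronic, at B3LYP-D3(BJ)/def2-SVP; the barrier is counted from the complex of the two partners; each number in a solvent rests on single points at the gas-phase geometries and is set against the gas phase; 0.5 kcal/mol or less counts as about the same. The calculation gives this step a barrier of 18.9 kcal/mol in the gas phase. The sulfonyl group on C8 and the aldehyde group on C9 are drawn unchanged in the product. With the conductor-like model, acetonitrile lowers the barrier by 1.9 kcal/mol; toluene lowers it by 1.0 kcal/mol. The methyl group on C2 is likewise drawn unchanged in the product. With SMD, acetonitrile lowers the barrier by 2.9 kcal/mol; toluene lowers it by 1.9 kcal/mol. Between the conductor-like model and SMD the barrier differs most for acetonitrile: by 1.0 kcal/mol, SMD's being the lower. By charge is meant the IAO charge. The labelled atoms are, as drawn, C8, N6 and N1 of the diazo unit and C2 and C9 of the carbon-carbon double bond; at them C8-C9 and N1-C2 form, C8-N6 drops to a single bond and C9-C2 drops to a single bond. The labelled atoms bear 0.29 e less charge, whatever its sign, at the transition state than at the reactant end of the path. Take 100 steps computed alike whose labelled atoms bear over 0.10 e less charge, signs aside, at the transition state: acetonitrile in the conductor-like model lowers the barrier in 30 of them, leaves it about the same in 35 and raises it in 35; this step is among the 30 with the lower barrier; in SMD acetonitrile lowers this step's barrier.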